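The ring of atoms in which the bonds change has six members, and it can be read off the step as drawn: `Cl[C:4]([CH:9]=[CH2:2])=[CH2:1].C/[N:3]=[CH:7]/C1CC1>>C[N:3]1[CH2:1][C:4](Cl)=[CH:9][CH2:2][C@H:7]1C1CC1`. Going round that ring, C1, C4, C9 and C2 belong to the chlorinated diene, with the chlorine on C4 and with C1 and C2 as its two ends. N3 and C7 belong to the partner, which carries a methyl group on N3 and a cyclopropyl group on C7. The step drawn here, read from left to right, is a hetero-Diels-Alder reaction of a diene with a heterodienophile. Two bonds form, C2-C7 and C1-N3. In the drawing, C7-N3 drops to a single bond, C4-C1 and C2-C9 each drop to a single bond, and C9-C4 rises to a double bond. The transition state of this path is exo.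

How high is the barrier of this step? A careful reader will want more than one figure, and will ask of each figure where the count begins and which method produced it. Those terms have to be fixed at the outset. The level is ωB97M-V/def2-TZVP//B3LYP-D3(BJ)/def2-SVP in the gas phase, the energies are given in electronic energy and a barrier is counted from the separated molecules, unless something else is named. On those terms the saddle point lies at a barrier that comes to 24.4 kcal/mol above the separated molecules, in electronic energy at ωB97M-V/def2-TZVP//B3LYP-D3(BJ)/def2-SVP in the gas phase.

Where does the count begin, though? The two partners also form a complex, and that minimum is a starting point of its own. Measured from there, the same saddle point has a barrier that comes to 25.6 kcal/mol above the complex of the two partners, in electronic energy at ωB97M-V/def2-TZVP//B3LYP-D3(BJ)/def2-SVP in the gas phase. How far apart do the two zeros lie on the method that produced the geometries? Counted from the complex of the two partners the barrier in electronic energy at B3LYP-D3(BJ)/def2-SVP in the gas phase is 2.7 kcal/mol higher than counted from the separated molecules. The depth of the complex is no sharp number here: in a double-zeta basis close partners borrow each other's basis functions, and that lowers both the complex and the transition state by a few kcal/mol against the separated molecules.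

The next thing to check is the method itself, with the structures held fixed. What does each method make of the same saddle point? On the geometries optimised at B3LYP-D3(BJ)/def2-SVP, the saddle point's and those of the minima on both sides, the barrier in electronic energy above the separated molecules in the gas phase comes to 17.7 kcal/mol at B3LYP-D3(BJ)/def2-SVP, 20.4 kcal/mol at M06-2X/6-31G(d), 15.6 kcal/mol at PBE0-D3(BJ)/def2-SVP, 22.5 kcal/mol at ωB97X-D/6-311+G(d,p) and 24.4 kcal/mol at ωB97M-V/def2-TZVP. Each of these can also be set against the method that produced the geometries, one at a time. From B3LYP-D3(BJ)/def2-SVP to M06-2X/6-31G(d)//B3LYP-D3(BJ)/def2-SVP the barrier, counted from the separated molecules, rises by 2.7 kcal/mol; both barriers are in electronic energy in the gas phase. In the next comparison, from B3LYP-D3(BJ)/def2-SVP to PBE0-D3(BJ)/def2-SVP//B3LYP-D3(BJ)/def2-SVP the barrier, counted from the separated molecules, falls by 2.1 kcal/mol; both barriers are in electronic energy in the gas phase. In the third, from B3LYP-D3(BJ)/def2-SVP to ωB97X-D/6-311+G(d,p)//B3LYP-D3(BJ)/def2-SVP the barrier, counted from the separated molecules, rises by 4.8 kcal/mol; both barriers are in electronic energy in the gas phase.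

One more condition remains to be tested: what does a surrounding continuum do to the count? Going from the gas phase to a conductor-like polarizable continuum model of acetonitrile at B3LYP-D3(BJ)/def2-SVP, in electronic energy, moves the barrier, counted from the separated molecules, by 0.9 kcal/mol: the two values count as about the same. A second model of that solvent is also on hand, and going from the gas phase to the SMD (solvation model based on density) continuum model of acetonitrile at B3LYP-D3(BJ)/def2-SVP, in electronic energy, moves the barrier, counted from the separated molecules, by 0.1 kcal/mol: the two values count as about the same. The other solvent comes next, and going from the gas phase to a conductor-like polarizable continuum model of toluene at B3LYP-D3(BJ)/def2-SVP, in electronic energy, moves the barrier, counted from the separated molecules, by 0.5 kcal/mol: the two values count as about the same. Its second model closes the series, and going from the gas phase to the SMD (solvation model based on density) continuum model of toluene at B3LYP-D3(BJ)/def2-SVP, in electronic energy, moves the barrier, counted from the separated molecules, by 0.0 kcal/mol: the two values count as about the same.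

Where does the step lead? Its product is `C[N:3]1[CH2:1][C:4](Cl)=[CH:9][CH2:2][C@H:7]1C1CC1`, with C2-C7 and C1-N3 as the new bonds of the ring. The path ends with a reaction energy that comes to -31.5 kcal/mol between the minima at the two ends of the path, in electronic energy at ωB97M-V/def2-TZVP//B3LYP-D3(BJ)/def2-SVP in the gas phase. The geometry method gives a reaction energy that comes to -29.7 kcal/mol between the minima at the two ends of the path, in electronic energy at B3LYP-D3(BJ)/def2-SVP in the gas phase.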